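How does the ring of `COC(=O)O[C:7]1=[CH:4][CH2:9][O:3][C:2](=O)[CH2:5]1` lose carbon dioxide, how high is the barrier of that step, and what does its transition state look like?

The forecaster could see the structures, the bonds that change, the level and the medium; it could see no number of the calculation. The reactant is a six-membered unsaturated lactone with a carbonate group on one alkene carbon. That alkene carbon is C7 and its partner is C4. C4 is joined to C9, C9 carries the ring oxygen O3, O3 is bonded to the carbonyl carbon C2, and C2 is joined to C5, which closes the ring back to C7. The products are the diene `[CH2:9]=[CH:4][C:7](=[CH2:5])OC(=O)OC` and carbon dioxide, `O=[C:2]=[O:3]`. C5-C2 breaks and C9-O3 breaks. C5-C7, C4-C9 and O3-C2 each rise to a double bond, and C7-C4 drops to a single bond.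

The forecaster pictured a cycloreversion in which six electrons move in a ring. It reasoned that the step should need no intermediate but should pay for two single bonds before the new double bonds are made back. The forecaster judged that this extrusion of carbon dioxide should demand strong heating. The forecaster expected the carbonate oxygen on C7 to donate into the developing allylic system over C9, C4 and C7. It concluded that this donation should trim the barrier compared with the bare lactone. The forecaster argued that the leaving oxygen would carry partial negative charge better than a carbon, so that C9-O3 should run further along relative to its normal length. It expected C9-O3 to be the shorter of the two breaking bonds in absolute terms and C5-C2 the longer. The forecaster judged the loss of carbon dioxide to be close to thermoneutral with a small uphill tilt, so the transition state should sit roughly midway between reactant and products.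

Now to the calculation, beginning with the energies: the level is ωB97M-V/def2-TZVP//B3LYP-D3(BJ)/def2-SVP in the gas phase and the energies are given in electronic energy, unless something else is named; a barrier is counted from the reactant at its lowest located minimum. How high is the climb? Keeping the structures of the saddle point and of the minima on both sides as B3LYP-D3(BJ)/def2-SVP gave them, the barrier in electronic energy above the reactant at its lowest located minimum in the gas phase is 38.1 kcal/mol at B3LYP-D3(BJ)/def2-SVP, 37.1 kcal/mol at B3LYP-D3(BJ)/6-31G(d), 43.3 kcal/mol at PBE0-D3(BJ)/def2-SVP, 42.4 kcal/mol at ωB97X-D/def2-TZVP and 43.3 kcal/mol at ωB97M-V/def2-TZVP. The blind forecast of 38.0 kcal/mol for the barrier in electronic energy above the reactant at its lowest located minimum at ωB97M-V/def2-TZVP//B3LYP-D3(BJ)/def2-SVP in the gas phase came out 5.3 kcal/mol too low. For the step as a whole, the calculation has a reaction energy in electronic energy between the separate, relaxed molecules of the two sides at ωB97M-V/def2-TZVP//B3LYP-D3(BJ)/def2-SVP in the gas phase that comes to 2.1 kcal/mol.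

The geometry of the saddle point answers the question of the two breaking bonds. The optimised path has C5-C2 at 1.52 Å at the reactant end of the path and C5-C2 at 1.75 Å at the transition state. The forecast of 2.25 Å for C5-C2 came out 0.50 Å too long. For the carbon-oxygen bond of the ring, the path has C9-O3 at 1.43 Å at the reactant end of the path and C9-O3 at 2.20 Å at the transition state. The forecast of 2.15 Å for C9-O3 came out 0.05 Å too short, which counts as a hit.

The remaining question is the look of the transition state, and for it by bond order is meant the Wiberg bond order in the IAO basis, by charge the IAO charge, at B3LYP-D3(BJ)/def2-SVP. The two bonds that break carry a C5-C2 bond order of 0.64 at the transition state and a C9-O3 bond order of 0.27. The three bonds that end as double bonds carry a C5-C7 bond order of 1.24, a C4-C9 bond order of 1.54 and an O3-C2 bond order of 1.51. The double bond of the drawn ring carries a C7-C4 bond order of 1.34. C5-C2 has covered 33% of the way to its product bond order, and C9-O3 has covered 71% of the way to its product bond order. Along the path C9-O3 changes before C5-C2, and along the path the bonds change in one stage. The two breaking bonds have made 52% of their change in bond order on average at the transition state. The blind forecast that the transition state would be central holds: this is a central transition state.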